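`c1ccc([C:6]#[N+:9][CH2-:1])cc1.COCC[C:5]#[CH:7]>>COCC[C:5]1=[CH:7][C:6](c2ccccc2)=[N:9][CH2:1]1`

`c1ccc([C:6]#[N+:9][CH2-:1])cc1.FC(F)(F)C[C:5]#[CH:7]>>FC(F)(F)C[C:5]1=[CH:7][C:6](c2ccccc2)=[N:9][CH2:1]1`

The two reactions drawn here belong to one class: read from left to right, each is a 1,3-dipolar cycloaddition of a nitrile ylide to an alkyne.

One group separates the two structures: the methoxymethyl member has a methoxymethyl group on the side chain of its alkyne, and the trifluoromethyl member has a trifluoromethyl group in that same position. The nitrile ylide is identical in both. It has a phenyl group on C6, C6 is joined to N9, and N9 is joined to the methylene end C1. N9 carries the formal positive charge and C1 the formal negative one.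

Each alkyne is terminal: C7 bears a hydrogen and C5 bears the side chain. That chain starts with a methylene carbon bonded to C5. In the methoxymethyl member, this methylene carbon holds a second methylene carbon, then an ether oxygen and a methyl group. In the trifluoromethyl member, it holds one carbon with three fluorines. The changed group therefore stands one carbon away from C5, on an atom that is not a reacting atom.

Two new bonds form in each reaction. C6-C7 joins the phenyl-bearing carbon of the ylide to the terminal alkyne carbon, and C1-C5 joins the methylene end of the ylide to the substituted alkyne carbon. No bond breaks. C7-C5, triple in the alkyne, is drawn double in the product, and so is C6-N9, triple in the ylide.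

Each product is a neutral five-membered ring holding one nitrogen. The phenyl group stays on C6, the side chain stays on C5, and C1 is a ring methylene bonded to N9.

The energies at both levels rest on the geometries optimised at B3LYP-D3(BJ)/def2-SVP; electronic energy and the gas phase hold for every barrier here; both members' barriers are counted from the separated molecules; no lower barrier is named where the two lie within 1.0 kcal/mol.

At M06-2X/def2-TZVP the barrier is 11.7 kcal/mol for the methoxymethyl member and 7.8 kcal/mol for the trifluoromethyl member, a gap of 3.9 kcal/mol with the trifluoromethyl member as the lower.

The methoxymethyl member comes to a barrier of 11.4 kcal/mol at ωB97M-V/def2-TZVP, the trifluoromethyl member to one of 7.4 kcal/mol: the two lie 4.0 kcal/mol apart, and the trifluoromethyl member has the lower barrier.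

Between M06-2X/def2-TZVP and ωB97M-V/def2-TZVP the two barriers move by -0.3 kcal/mol (the methoxymethyl member) and -0.4 kcal/mol (the trifluoromethyl member); the gap between the two, counted as the trifluoromethyl member's barrier less the methoxymethyl member's, changes from -3.9 kcal/mol to -4.0 kcal/mol, by 0.1 kcal/mol.

For the 173 pairs counted in this class, which 185 reactions make up, a gap moves by 0.2 kcal/mol in the median where a barrier moves by 0.4 kcal/mol (sizes alone), and by 0.3 kcal/mol or less in eight pairs of ten; 101 of the pairs have a gap that is called at M06-2X/def2-TZVP: at ωB97M-V/def2-TZVP the order is kept in 97 of these, turned round in none and too close to call in 4; this pair is one of those counted.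

Where a further pair of the class comes in, take the gap at M06-2X/def2-TZVP as the estimate of the gap at ωB97M-V/def2-TZVP, usually to within 0.3 kcal/mol; a barrier by itself moves by 0.4 kcal/mol in the median, at least twice as far as a gap (0.2 kcal/mol); these numbers are on the change of level alone, not on how true either level is.

This pair's gap moves by 0.1 kcal/mol, within the 0.3 kcal/mol that eight of ten keep; the pair's order holds: the trifluoromethyl member has the lower barrier at M06-2X/def2-TZVP and at ωB97M-V/def2-TZVP.

How often such an estimate holds was counted on some computed cases of the class; for further cases it may hold less often.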